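The bonds to be made and broken carry the atom labels of the drawn reaction, `CC(=O)O[C@H:8]1[S:3][CH:1]=[C:6]1C>>CC(=O)O/[CH:8]=[C:6](\C)[CH:1]=[S:3]`. As drawn, from left to right, this step is a four-electron ring opening of a 2H-thiete. The reactant is a four-membered ring of one sulfur atom and three carbon atoms, with one carbon-carbon double bond inside the ring. The product is an open chain that holds a carbon-sulfur double bond and a carbon-carbon double bond, joined through one single bond. S3-C8 breaks, and it is the one bond that is gone. No new bond joins two atoms that were apart on the reactant side. S3-C1 rises to a double bond, which gives a thioaldehyde end. C6-C8 rises to a double bond. C1-C6 drops to a single bond. C8 carries the acetoxy group and one hydrogen, and it is a stereocentre as drawn on the reactant side. C6 carries the methyl group, and C1 carries one hydrogen. In the drawn product, the acetoxy group stands cis to the methyl group across C6-C8. Each reaction energy is the difference between the reactant and the product, each at its lowest located minimum: what the product side has, less what the reactant side has; everything here is at B3LYP-D3(BJ)/def2-SVP in the gas phase, the geometries and harmonic frequencies too; the class is one in which one molecule becomes another; free energies are for ideal gases at 298.15 K, each species at 1 atm. The correction of this step is -0.2 kcal/mol: its reaction energy is -13.4 kcal/mol in electronic energy and -13.6 kcal/mol in free energy. -0.5 kcal/mol is the entropy term by itself: with the count of molecules unchanged, translation carries over and rotation nearly so; the rest of the correction, +0.3 kcal/mol, is zero-point energy and thermal enthalpy. Over all 14,077 computed steps in which one molecule becomes another, whatever their class, none larger than 26 non-hydrogen atoms, the corrections have their median at 0.0 kcal/mol; -1.7 kcal/mol to +2.8 kcal/mol holds four in five; so a step of no known class is estimated by its electronic reaction energy unchanged, with 2.8 kcal/mol as the margin. In this one class 52 steps are counted: median correction -0.9 kcal/mol, four fifths of them between -1.5 kcal/mol and -0.2 kcal/mol; this step lies at the upper end of that range. On a further step of the class the estimate of the reaction energy in free energy is its electronic reaction energy less 0.9 kcal/mol, give or take 0.7 kcal/mol, that range's farthest reach from its median; a margin here is on the correction alone, not on the reaction energy's own accuracy. On this step the coarser rule adds nothing: -13.4 kcal/mol against -13.6 kcal/mol computed, 0.2 kcal/mol apart, inside the coarser rule's margin of 2.8 kcal/mol. The class's rule yields -13.4 kcal/mol less 0.9 kcal/mol, that is -14.3 kcal/mol, and leaves 0.7 kcal/mol to the computed -13.6 kcal/mol: inside the class's margin of 0.7 kcal/mol; of the two the rule by the count of molecules lands nearer. This step's electronic reaction energy is better taken from ωB97M-V/def2-TZVP, which on the same geometries gives -6.0 kcal/mol.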